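Notes to self on the azide plus enamide cycloaddition, starting at the reactant end, where nothing has changed yet. The two molecules are `C[Si](C)(C)[N:7]=[N+:5]=[N-:6]` and `CC(=O)N[CH:2]=[CH2:4]`. In the azide, N7 carries the trimethylsilyl group, N5 is the middle nitrogen with the formal positive charge, and N6 is the terminal nitrogen with the formal negative charge. In the alkene, C2 carries the acetamido nitrogen and C4 is the unsubstituted methylene end.

The product is `CC(=O)N[C@H:2]1[N:6]=[N:5][N:7]([Si](C)(C)C)[CH2:4]1`. Reading the two drawings against each other: N7-C4 forms and N6-C2 forms, so the silylated nitrogen ends up on the methylene carbon and the terminal nitrogen on the carbon with the amide. C4-C2 drops to a single bond. N7-N5 drops to a single bond as well. The drawn product ring has five members, three nitrogens and two carbons, with one nitrogen-nitrogen double bond left in it. At the transition state the reacting atoms form a ring of five atoms.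

Questions to carry along the path. How long are the two new bonds at the start of the stretch in which the bonds change, and what has it cost in energy to stand there? Where on that stretch does the transition state lie? How high is the barrier? Do the bond changes come in one stage or in several? Where do the lengths and the energy stand near the product end?

Conventions, so I do not mix things up afterwards: the level is B3LYP-D3(BJ)/def2-SVP in the gas phase and the energies are given in electronic energy, unless something else is named; a barrier is counted from the complex of the two partners. Also, by bond order is meant the Wiberg bond order in the IAO basis, by charge the IAO charge.

Start of the stretch, looking at the two nitrogen-carbon contacts across the open ring: 1% into the stretch of the path in which the bonds change, the electronic energy at B3LYP-D3(BJ)/def2-SVP in the gas phase stands at 11.9 kcal/mol above the complex of the two partners; N7-C4 is 2.48 Å long (bond order 0.06), N6-C2 is 2.60 Å long (0.04).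

Next thing to find is the top of the path. In the calculation, the transition state lies at 46% of the stretch of the path in which the bonds change. As a description of that saddle point, judged by how far the bond changes have come, the transition state is central. The height computed for it is a 26.2 kcal/mol barrier in electronic energy above the complex of the two partners at B3LYP-D3(BJ)/def2-SVP in the gas phase. The single-point check on the same geometry yields a 29.2 kcal/mol barrier in electronic energy above the complex of the two partners at ωB97M-V/def2-TZVP//B3LYP-D3(BJ)/def2-SVP in the gas phase.

On how the changes are spread, along the path the bonds change in one stage. For each new bond separately: N7-C4 reaches half of its change at 51% of the stretch of the path in which the bonds change, and N6-C2 reaches half of its change at 55% of that stretch.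

Now to the product end, looking again at the same two contacts, which by now close the ring, and at where the energy stands against the starting complex: 96% into the stretch of the path in which the bonds change, the electronic energy at B3LYP-D3(BJ)/def2-SVP in the gas phase stands at 2.8 kcal/mol below the complex of the two partners; N7-C4 is 1.53 Å long (bond order 0.94), N6-C2 is 1.66 Å long (0.86).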